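The reactant `C=[CH:1][C:2](=[O:6])[C:7](N)(O)[OH:5]` carries a vinyl group on one side of a ketone carbon and a fully substituted carbon on the other. C2 is the carbonyl carbon, doubly bonded to O6. Its neighbour C1 is the inner vinyl carbon and bears H1. Its other neighbour, C7, holds an amino group and two hydroxyl groups, one of which is O5 with its hydrogen H5. The products are `N[C:7](O)=[O:5]` and `C=[C:1]=[CH:2][OH:6]`. Setting the two sides next to each other gives the list of changes. C7-C2 breaks, which divides the skeleton into two molecules. O5-H5 breaks and O6-H5 forms, so H5 changes from one oxygen to the other. C1-H1 breaks and C2-H1 forms, so H1 changes from one carbon to its neighbour. C7-O5 rises to a double bond, C2-C1 rises to a double bond, and C2-O6 drops to a single bond. In the product, C1 is the middle carbon of two cumulated double bonds and O6 is a hydroxyl oxygen.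

From the structures one would expect the two hydrogen transfers to differ in cost. The forecaster reasoned that an acidic hydroxyl hydrogen next to a basic carbonyl oxygen, held in a small ring, should transfer easily. It reasoned that the substituents on C7 would feed electron density into the new carbonyl group and would assist the carbon-carbon cleavage. The forecaster judged the shift of the vinylic hydrogen between adjacent carbons to be the costly part, since it pictured a three-centre bridge with poor overlap and a bent geometry. The forecaster concluded that the oxygen-bound hydrogen would be close to its new partner at the saddle point, while the bridging hydrogen was expected to sit near the middle between its two carbons. The forecaster expected the barrier to exceed a usual pericyclic one because the shift and the cleavage would share one transition state.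

The geometry comes next: the calculation gives O6-H5 at 1.62 Å and C2-H1 at 1.15 Å and O5-H5 at 1.02 Å and C7-C2 at 1.80 Å and C1-H1 at 1.77 Å at the transition state. On the oxygen-hydrogen distance: the forecast of 1.15 Å for O6-H5 is 0.47 Å shorter than the calculated value. On the carbon-hydrogen distance: the forecast of 1.40 Å for C2-H1 is 0.25 Å longer than the calculated value. How far has each bond changed in this one picture? For the bookkeeping, charges are IAO charges and bond orders are Wiberg bond orders in the IAO basis, at B3LYP-D3(BJ)/def2-SVP on the data set's geometries. For the hydrogen on carbon, the calculation finds that C1-H1 stands at 81% of its change in bond order at the transition state, and C2-H1 stands at 72% of its change in bond order. For the hydrogen on oxygen, O5-H5 stands at 16% of its change in bond order, and O6-H5 stands at 17% of its change in bond order. On the two forming bonds: the blind forecast that O6-H5 would be further along than C2-H1 at the transition state does not hold: at the transition state, O6-H5 is less advanced than C2-H1. For the carbon-carbon bond the calculation finds that C7-C2 stands at 35% of its change in bond order at the transition state, and at the transition state, C7-C2 is less advanced than C1-H1. The two multiple bonds at C2 appear as C2-C1 with a bond order of 1.27 at the transition state and C2-O6 with a bond order of 1.30. Over the whole set, on average the several forming and breaking bonds stand at 44% of their change in bond order, and the transition state is central.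

How high does this saddle point stand? For the energies, what follows is electronic energy at B3LYP-D3/TZVP in the gas phase wherever nothing else is named, with each barrier counted from the reactant as the data set optimised it on its own. The RGD1 data set gives the energies, at B3LYP-D3/TZVP; ours, on the set's geometries, are the bond orders and charges, at B3LYP-D3(BJ)/def2-SVP; the set assigned the saddle point to this reaction with a trained classifier, and it reports no path followed from it at a DFT level. The calculation gives a barrier of 85.3 kcal/mol in electronic energy at B3LYP-D3/TZVP in the gas phase (above the reactant as the data set optimised it on its own). On the height: the blind forecast of 62.0 kcal/mol for the barrier in electronic energy at B3LYP-D3/TZVP in the gas phase (above the reactant as the data set optimised it on its own) lies 23.3 kcal/mol under the calculated value. Between the two sides the calculation gives a reaction energy of 23.7 kcal/mol in electronic energy at B3LYP-D3/TZVP in the gas phase (between the molecules of the two sides, each as the data set optimised it on its own). For the back reaction it gives a reverse barrier in electronic energy at B3LYP-D3/TZVP in the gas phase (above the separate products, each as the data set optimised it on its own) that comes to 61.6 kcal/mol.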